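Two bonds have to be made, read off `CO[C:3]([CH:1]=[CH2:7])=[CH2:9].C1CC[C:4](=[S:5])C1>>CO[C:3]1=[CH:1][CH2:7][C:4]2(CCCC2)[S:5][CH2:9]1`: C7-C4 and C9-S5. As drawn, from left to right, this step is a hetero-Diels-Alder reaction of a diene with a thiocarbonyl compound. The diene `[CH2:7]=[CH:1][C:3](=[CH2:9])OC` is the chain C7, C1, C3, C9, with double bonds between C1 and C7 and between C3 and C9. C7 and C9 are methylene ends, C1 carries one hydrogen, and C3 carries the methoxy group through its oxygen. The other molecule, `[S:5]=[C:4]1CCCC1`, is a thioketone: C4 is a member of a five-membered carbon ring and holds S5 by a double bond. Its two other bonds go to ring methylene carbons. Sulfur ends up on the methylene end attached to C3, through the new bond C9-S5, and C4 ends up on the methylene end attached to C1, through the new bond C7-C4. C4-S5 drops to a single bond, C7-C1 drops to a single bond, C3-C9 drops to a single bond, and C1-C3 rises to a double bond. The product `CO[C:3]1=[CH:1][CH2:7][C:4]2(CCCC2)[S:5][CH2:9]1` has a new six-membered ring holding S5; C4 is now the spiro carbon it shares with the five-membered ring, bearing S5 and C7, and C3 keeps its methoxy group on a ring double bond. Electronic energies in the gas phase, barriers from the separated molecules; both levels on geometries from B3LYP-D3(BJ)/def2-SVP. Between B3LYP/def2-SVP and B3LYP-D3(BJ)/def2-SVP this step's barrier moves by -10.6 kcal/mol: from 22.1 kcal/mol to 11.5 kcal/mol. The moves of 148 steps computed alike in its class have the median -12.4 kcal/mol; the middle eight tenths reach from -14.7 kcal/mol to -9.6 kcal/mol: this step lies inside that span. For a next step computed alike, put the B3LYP-D3(BJ)/def2-SVP barrier at the B3LYP/def2-SVP barrier plus the class's median, allowance 2.8 kcal/mol: eight of ten or more of the counted steps lay inside. With nothing added this step's barriers at B3LYP/def2-SVP and at B3LYP-D3(BJ)/def2-SVP lie 10.6 kcal/mol apart; the sum comes to 9.7 kcal/mol with the median, 1.8 kcal/mol away: within the allowance. This step is one of the 148 steps counted.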